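The bonds to be made and broken can be read off the labels of `C[CH:1]([NH:3][NH:9]O)[CH:5](C)C>>C[CH-:1]/[NH+:3]=[N:9]/O.C[CH2:5]C`. The bonds that change in this step: a carbon-hydrogen bond forms, a carbon-carbon bond breaks, a hydrogen-nitrogen bond breaks and a nitrogen-nitrogen single bond becomes a double bond; the members of its class, steps that start from one molecule, drawn from a public data set and recomputed here, share this pattern. For the class it counts which bonds change and which of them share an atom, nothing else in the molecule; no member has more than 10 non-hydrogen atoms.

C5-H9 has to be made; C1-C5 and N9-H9 have to be broken. The reactant is an open chain, a hydrazine with five carbons on one nitrogen and a hydroxyl group on the other. N9 carries that hydroxyl group and the hydrogen H9. N3 carries one hydrogen and is joined to C1. C1 carries a methyl group and one hydrogen and is joined to C5, which carries two methyl groups and one hydrogen. In the same step H9 goes from N9 to C5, and C5 parts from C1. One molecule gives two. C5 takes H9 in the place of C1 and ends up as the middle carbon of propane. The other product has two carbons and two nitrogens. New in it are the double bond drawn between the two nitrogens, a formal plus charge on N3 and a formal minus charge on C1, which now has three neighbours: its methyl group, its hydrogen and N3. The two charges cancel, and this product is neutral overall.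

Electronic energies in the gas phase, barriers from the minimum at the reactant end of the path; both levels on geometries from B3LYP-D3(BJ)/def2-SVP. The barrier of this step: 71.2 kcal/mol at B3LYP-D3(BJ)/def2-SVP; 79.0 kcal/mol at ωB97M-V/def2-TZVP; the move, +7.8 kcal/mol. That move has a median of +7.3 kcal/mol in its class (57 steps computed alike) and runs from +5.9 kcal/mol to +8.8 kcal/mol in eight of ten: this step lies inside that span. To estimate the barrier at ωB97M-V/def2-TZVP of a next step computed alike, take its barrier at B3LYP-D3(BJ)/def2-SVP, add the median of the class and keep 1.5 kcal/mol as allowance; eight of ten or more of the counted steps lay inside. Left as it stands, this step's 71.2 kcal/mol at B3LYP-D3(BJ)/def2-SVP lies 7.8 kcal/mol from its barrier at ωB97M-V/def2-TZVP; the sum with the median, 78.5 kcal/mol, is 0.5 kcal/mol off, within the allowance. This step is one of the 57 steps counted.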